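Bonds to deal with in `[CH2:3]=[NH+:2][CH2-:6].CCOC(=O)C[C:1]#[CH:4]>>CCOC(=O)C[C:1]1=[CH:4][CH2:3][NH:2][CH2:6]1`: C3-C4 forms between one carbon end of the dipole and the terminal alkyne carbon, C6-C1 forms between the other carbon end and the substituted alkyne carbon, C3-N2 drops to a single bond, C4-C1 drops from a triple to a double bond, and no bond breaks outright. The first molecule is an azomethine ylide, a chain of three atoms with nitrogen in the middle. C3 is a methylene carbon double-bonded to N2, N2 carries one hydrogen and the formal positive charge, and C6 is a methylene carbon with the formal negative charge. The second molecule is a terminal alkyne with an ethyl ester in its side chain. C4 carries one hydrogen, and C1 carries a methylene group attached to the ester carbonyl carbon. What is new in the product is a five-membered ring with one nitrogen and one carbon-carbon double bond. The formal charges are gone, N2 is a neutral amine nitrogen, and C3 and C6 are ring methylene groups.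

We have computed 39 reactions of this reaction's class ourselves and counted them into a card (a summary in numbers, counted over reactions of one class); as drawn, each of them is a 1,3-dipolar cycloaddition of an azomethine ylide to an alkyne; these reactions all pair an azomethine ylide with a terminal alkyne; of each the card counts the path that bonds the substituted carbon of the alkyne to an unsubstituted carbon end of the dipole; they have 7 to 11 non-hydrogen atoms in all. All energies here are electronic, at ωB97M-V/def2-TZVP//B3LYP-D3(BJ)/def2-SVP in the gas phase, and a barrier is measured from the separated molecules. Eight of ten barriers of the card lie between -2.4 kcal/mol and 1.9 kcal/mol; the median is -0.1 kcal/mol; where a barrier bears a minus sign the saddle point lies below the separated molecules. Tried on its own members, each left out in turn, the median of the others misses the calculated barrier by 1.7 kcal/mol on the mean; 69% of these estimates lie within two kcal/mol. The estimate for this reaction is -0.2 kcal/mol: the median of the members beside it. The calculation on this reaction itself puts the barrier at 0.8 kcal/mol. The range of eight in ten of the card's barriers has this one inside it. The estimate stands 1.0 kcal/mol too low, which is smaller than the 1.7 kcal/mol that the card errs by on the mean. The card tells the two forming bonds by their length: in each of its reactions the shorter one and the longer one; at the saddle point, the shorter forming bond (C6-C1 here) measures 2.39 Å to 2.53 Å in eight of ten of the card's reactions, 2.51 Å by the card's estimate and 2.52 Å in the calculation; the longer forming bond (C3-C4 here) measures 2.51 Å to 2.66 Å in eight of ten of the card's reactions, 2.55 Å by the card's estimate and 2.53 Å in the calculation.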